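`C[C:5]1(C)[CH:7]=[CH:3][C:4](c2ccc(Cl)cc2)=[CH:2][S:6]1>>C[C:5](C)=[CH:7]/[CH:3]=[C:4](/c1ccc(Cl)cc1)[CH:2]=[S:6]`

`CC[C:4]1=[CH:2][S:6][C:5](C)(C)[CH:7]=[CH:3]1>>CC/[C:4]([CH:2]=[S:6])=[CH:3]/[CH:7]=[C:5](C)C`

The two reactions shown share their class: either one, taken from left to right as drawn, is a six-electron ring opening of a 2H-thiopyran, in which the bond from sulfur to the saturated ring carbon breaks, to an open-chain thiocarbonyl compound with a cis middle double bond.

One change between the two, and it sits on C4: the 4-chlorophenyl member has a 4-chlorophenyl group there, the ethyl member an ethyl group. Everything else in the drawings is shared, so one account of the bonds covers both members. Each left-hand side is a ring of six atoms running S6, C5, C7, C3, C4, C2 and back to S6, with C5 as the saturated ring carbon carrying two methyl groups. Each right-hand side is an open chain in the order C5, C7, C3, C4, C2, S6: the two methyl groups at one end, the thiocarbonyl sulfur at the other. Bond by bond: S6-C5 breaks, and no pair of atoms gets a bond it lacked on the left. S6-C2 rises to a double bond, C5-C7 rises to a double bond, and C3-C4 rises to a double bond. C7-C3 drops to a single bond, and C4-C2 drops to a single bond. Now the group's position. On both sides it stands on C4, directly on an atom whose bonds change, where C3-C4 and C4-C2 meet. It is on neither end of S6-C5: C2 lies between C4 and S6, while C3 and C7 lie between C4 and C5.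

Either member's reaction energy is a difference between the reactant and the product, each at its lowest located minimum: right-hand side less left-hand side; reaction energies are ranked with their signs, the more negative being the lower, and not ranked at 1.0 kcal/mol or less apart; the structures of reactants and products were optimised once, in the gas phase, and both media use them; only the medium changes; the reaction energies stay electronic and at B3LYP-D3(BJ)/def2-SVP.

In the gas phase the 4-chlorophenyl member shows a reaction energy of 13.3 kcal/mol, the ethyl member one of 10.5 kcal/mol, so that the ethyl member lies 2.8 kcal/mol lower.

For the reaction energy in a conductor-like polarizable continuum model of toluene the calculation returns 12.1 kcal/mol for the 4-chlorophenyl member and 9.6 kcal/mol for the ethyl member: the ethyl member is lower in reaction energy by 2.5 kcal/mol.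

On paper, the ethyl member's reaction forwards and the 4-chlorophenyl member's backwards add up to an exchange, whose energy is the ethyl member's reaction energy less the 4-chlorophenyl member's.

Between the gas phase and the conductor-like model of toluene the shifts in reaction energy are -1.2 kcal/mol for the 4-chlorophenyl member, -0.9 kcal/mol for the ethyl member; that takes the difference from -2.8 kcal/mol to -2.5 kcal/mol: a change of 0.3 kcal/mol.

In this class, where 222 pairs of 205 reactions are counted, by size, reaction energies shift by 0.7 kcal/mol in the median and differences change by 0.3 kcal/mol; eight in ten differences change by no more than 0.6 kcal/mol; of 181 pairs with a lower member in the gas phase, that member is still the lower in the conductor-like model of toluene in 177, the other one in none, and the call is too close in 4; this pair is part of that count.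

If a further pair from the class is to be judged, carry the difference in the gas phase over unchanged; eight times out of ten the difference in the conductor-like model of toluene lies within 0.6 kcal/mol of that; in 177 of the 181 ranked pairs the lower member stays the same; the 0.3 kcal/mol of a difference compares with 0.7 kcal/mol for a reaction energy on its own: at least double; the 0.6 kcal/mol reflects how the differences scatter, not how accurate the continuum model is.

Carried over unchanged, this pair's difference would be off by 0.3 kcal/mol, within the 0.6 kcal/mol allowed; and the ethyl member keeps the lower reaction energy from the gas phase to the conductor-like model of toluene.

How often such an estimate holds was counted on some computed cases of the class; for further cases it may hold less often.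

B3LYP-D3(BJ)/def2-SVP puts the gas-phase reaction energies too low: on the same geometries ωB97M-V/def2-TZVP gives +19.5 kcal/mol for the 4-chlorophenyl member and +17.5 kcal/mol for the ethyl member.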